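What could the forecaster see, and what not? It had the two structures, the list of bonds that change, the level and the medium; it had no number from any calculation. The reactant is `C=[C:4](/[C:2](O)=[N:6]/N)[CH3:8]` and the product is `C=[C:4]=[C:2](O)[N:6](N)[CH3:8]`. Read side by side, the drawings show a methyl carbon, C8, bonded to C4 in the reactant and to N6 in the product. C8-N6 forms and C8-C4 breaks. C2-C4 rises to a double bond, and C2-N6 drops to a single bond. The four reacting atoms C8, C4, C2 and N6 make up a ring of four at the transition state.

What has to be known to guess a barrier from that alone? The forecaster reasoned that a saturated migrating carbon has only one orbital to offer, so that it would have to bridge both termini at once. It expected a steep barrier for such a shift of an alkyl group. The forecaster thought that donation from the hydroxyl and amino groups could soften this somewhat. On the lengths, the forecaster argued that nitrogen is the smaller atom and carries a lone pair, so that the forming bond should be somewhat shorter than the breaking one. As to position, the transition state was expected to be central.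

Now the geometry. How far is C8 from its two partners at the saddle point? The calculation gives 2.07 Å for C8-N6 and 2.32 Å for C8-C4 at the transition state. Lengths alone do not say how much bonding is there, and for that a definition is needed: bond orders are Wiberg bond orders in the IAO basis and charges are IAO charges, at B3LYP-D3(BJ)/def2-SVP on the data set's geometries. With it, the calculation gives C8-N6 with a bond order of 0.44 at the transition state and C8-C4 with a bond order of 0.42. The framework between the two termini shows C2-C4 with a bond order of 1.31 and C2-N6 with a bond order of 1.41. On how far each has come: C8-N6 has made 44% of its change in bond order, and C8-C4 has made 60% of its change in bond order. For the pair, on average the two forming and breaking bonds stand at 52% of their change in bond order. And does the methyl carbon carry charge there? The calculation assigns a charge of -0.33 e on C8, beside a charge of -0.17 e on C4 and a charge of -0.20 e on N6.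

Next, how high? Before any energy the convention has to be fixed: energies are given in electronic energy at B3LYP-D3/TZVP in the gas phase, unless something else is named, and a barrier is counted from the reactant as the data set optimised it on its own. The RGD1 data set reports no path followed from this saddle point at a DFT level; it assigned the saddle point to this reaction with a trained classifier; the energies, at B3LYP-D3/TZVP, are the set's own, and the bond orders and charges are ours, at B3LYP-D3(BJ)/def2-SVP on the set's geometries. The calculation then gives a barrier in electronic energy at B3LYP-D3/TZVP in the gas phase (above the reactant as the data set optimised it on its own) that comes to 100.0 kcal/mol. What separates the two sides? The calculation gives a reaction energy in electronic energy at B3LYP-D3/TZVP in the gas phase (between the molecules of the two sides, each as the data set optimised it on its own) that comes to 40.0 kcal/mol. For the way back it gives a reverse barrier of 60.1 kcal/mol in electronic energy at B3LYP-D3/TZVP in the gas phase (above the product as the data set optimised it on its own).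

That leaves the verdicts, item by item. On the forming bond: the blind forecast of 2.02 Å for C8-N6 at the transition state was 0.05 Å too short, which counts as a hit. On the breaking bond: the forecast of 2.18 Å for C8-C4 was 0.14 Å too short, which counts as a hit. On the place of the saddle point: the blind forecast that the transition state would be central holds: the saddle point is central. On the height: the blind forecast of 64.0 kcal/mol for the barrier in electronic energy at B3LYP-D3/TZVP in the gas phase (above the reactant as the data set optimised it on its own) was 36.0 kcal/mol too low.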